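`CC(=O)c1cccc(-[n:7]2[n:3][c:5](C)[o:4][c:8]2=O)c1`

A methyl group sits on C5, a carbonyl oxygen on C8 and an aryl ring on N7 in the reactant of `CC(=O)c1cccc(-[n:7]2[n:3][c:5](C)[o:4][c:8]2=O)c1>>CC(=O)c1cccc([N-:7][N+:3]#[C:5]C)c1.O=[C:8]=[O:4]`. That aryl ring also carries an acetyl group, meta to N7, and no bond of the acetyl group changes. As drawn, from left to right, this step is a loss of carbon dioxide from a 1,3,4-oxadiazol-2(3H)-one to a nitrile imine.

What is the reactant? It is a five-membered ring of N7, N3, C5, O4 and C8, read in that order around the ring, with C8 bonded back to N7. N7 and N3 are neighbours, and N3 bears no substituent. O4 stands between C5 and C8 and also bears no substituent. C8 stands between O4 and N7, and its carbonyl oxygen lies outside the ring.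

Which bonds are lost? Two ring bonds break: C5-O4 and N7-C8. These two bonds share no atom, so the ring comes apart into two pieces. One piece holds C8, O4 and the carbonyl oxygen. The other holds N7, N3 and C5 with their groups.

What is new in each piece? In the smaller one, C8-O4 rises to a double bond, and C8 now bears two doubly bonded oxygens and nothing else: this is carbon dioxide. The larger one is an open chain that runs from the aryl group through N7 and N3 to C5, which keeps its methyl group. In that chain, C5-N3 rises to a triple bond. N3 now bears a positive formal charge, and N7 bears a negative one.

Electronic energies in the gas phase, barriers from the reactant at its lowest located minimum; both levels on geometries from B3LYP-D3(BJ)/def2-SVP. This step's barrier is 53.3 kcal/mol at B3LYP/def2-SVP and 53.6 kcal/mol at B3LYP-D3(BJ)/def2-SVP: it moves by +0.3 kcal/mol. The class's own record, 54 steps computed alike: a median move of +0.1 kcal/mol, eight of ten from -0.1 kcal/mol to +0.2 kcal/mol: this step lies over the upper end of that span. A small median move, +0.1 kcal/mol: what counts on a next step of this class computed alike is the allowance, 0.2 kcal/mol around the barrier at B3LYP/def2-SVP with the median added: it held in eight of ten or more of these steps. On this step itself 53.3 kcal/mol with the median added gives 53.4 kcal/mol, 0.2 kcal/mol from the 53.6 kcal/mol at B3LYP-D3(BJ)/def2-SVP: within that allowance; that allowance is the span's longer side: a step can lie beyond the nearer end of the span and within the allowance; taken as it is, the barrier at B3LYP/def2-SVP misses that at B3LYP-D3(BJ)/def2-SVP by 0.3 kcal/mol; this step is one of the 54 steps counted.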